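How hard is this step, `[H]/N=[C:9](\[N:3]=[CH:5]/[CH3:8])[CH2:7]C>>C[CH3:7].N=[C:9]=[N:3][CH:5]=[CH2:8]`, and how do its bonds change along the way?

That is a good question to take slowly, and the drawing is the place to begin. In the reactant, C9 carries three neighbours: a nitrogen bearing one hydrogen, joined to it by a double bond; the ethyl group, attached through its methylene carbon C7; and N3, joined to it by a single bond. N3 is double-bonded to C5, a carbon that carries one hydrogen and the methyl carbon C8. H8 is one of the three hydrogens on C8. On the other side of the arrow stand ethane, which contains C7, and `[CH2:8]=[CH:5][N:3]=[C:9]=N`, where C9 sits between two doubly bonded nitrogens and C5 and C8 make up a vinyl group.

Now compare the two sides and ask what must happen. One bond forms, C7-H8, and two break, C8-H8 and C7-C9. C8-C5 rises to a double bond, C5-N3 drops to a single bond, and C9-N3 rises to a double bond. At the transition state the reacting atoms form a ring of six atoms: H8, C8, C5, N3, C9 and C7. So H8 has to travel from C8 to C7 across that ring.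

What would one expect from the structures alone? The forecaster reasoned that a pericyclic fragmentation should pass through a single transition state, and it expected a path in one stage with no intermediate. The forecaster judged that breaking a carbon-carbon sigma bond along with a hydrogen shift from what it mistook for an unactivated methyl group would be costly; that methyl is in fact α to the C5-N3 double bond. The forecaster thought that the nitrogen atom in the ring should lower this cost only slightly. The forecaster argued that C7-C9 would be the weaker link. The forecaster reasoned that C8-H8 would be strong and would loosen only once C7 could accept the hydrogen, so it expected C7-C9 to change before C8-H8. The forecaster judged the six-centre arrangement balanced, and it expected a central transition state.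

Now for the path itself, starting from the reactant end. Unless something else is named, an energy here is an electronic energy at B3LYP-D3(BJ)/def2-SVP in the gas phase, and a barrier is counted from the minimum at the reactant end of the path. The bond orders are of Wiberg's kind, in the IAO basis. Three bonds are worth watching all the way: C7-H8, C8-H8 and C7-C9. Near the start of the stretch, ask how far H8 stands from C7 and what the two other bonds look like. 6% into the stretch of the path in which the bonds change, the electronic energy at B3LYP-D3(BJ)/def2-SVP in the gas phase stands at 32.9 kcal/mol above the minimum at the reactant end of the path; C7-H8 is 1.97 Å long (bond order 0.02), C8-H8 is 1.10 Å long (0.90), C7-C9 is 1.82 Å long (0.86).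

Next comes the top of the climb. Where does it lie? The transition state comes at 52% of the stretch of the path in which the bonds change. The blind forecast that the transition state would be central holds: judged by how far the bond changes have come, the transition state is central. What do the three bonds look like around there? 51% into the stretch of the path in which the bonds change, the electronic energy at B3LYP-D3(BJ)/def2-SVP in the gas phase stands at 75.4 kcal/mol above the minimum at the reactant end of the path; C7-H8 is 1.43 Å long (bond order 0.39), C8-H8 is 1.38 Å long (0.48), C7-C9 is 2.10 Å long (0.44).

How high is the top? The climb comes out as a barrier in electronic energy above the minimum at the reactant end of the path at B3LYP-D3(BJ)/def2-SVP in the gas phase that comes to 75.7 kcal/mol. Right beside it stands a barrier in electronic energy above the minimum at the reactant end of the path at ωB97M-V/def2-TZVP//B3LYP-D3(BJ)/def2-SVP in the gas phase that comes to 81.0 kcal/mol. On the height, the blind forecast of 52.0 kcal/mol for the barrier in electronic energy above the minimum at the reactant end of the path at B3LYP-D3(BJ)/def2-SVP in the gas phase was 23.7 kcal/mol too low.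

Now take the three bonds one at a time, and ask how far along the stretch each one has its turning point. C7-C9 is half changed at 48% of the stretch of the path in which the bonds change; C8-H8 is half changed at 51% of that stretch; C7-H8 is half changed at 54% of that stretch. C7-C9 and C8-H8 are about equally far along at the transition state. As to the sequence, the blind forecast that C7-C9 would change before C8-H8 along the path stays open: the calculation does not settle it. The overall shape of the path remains to be told. The forecast that the path would run in one stage holds: the path runs in one stage.

To finish the walk, go to the other side of the top and look at the same three bonds again. 96% into the stretch of the path in which the bonds change, the electronic energy at B3LYP-D3(BJ)/def2-SVP in the gas phase stands at 46.3 kcal/mol above the minimum at the reactant end of the path; C7-H8 is 1.08 Å long (bond order 0.89), C8-H8 is 1.92 Å long (0.04), C7-C9 is 2.42 Å long (0.05). The point at 96% of that stretch is not the path's end: its energy stands 27.3 kcal/mol above the minimum at the product end of the path. The step carries a reaction energy of 19.0 kcal/mol in electronic energy between the minima at the two ends of the path at B3LYP-D3(BJ)/def2-SVP in the gas phase.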